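What happens when this carbene meets this terminal alkyne, and how high is the barrier to it?

Start with the reaction as drawn: `[F:3][C:1][F:9].COc1ccc(C(C)(C)[C:5]#[CH:8])cc1>>COc1ccc(C(C)(C)[C:5]2=[CH:8][C@:1]2([F:3])[F:9])cc1`. On the left stands C1, a carbon that carries two fluorines, F3 and F9, and no hydrogen. It has two bonds in all, and that makes it a carbene. Beside it stands the alkyne, whose triple bond joins C5 and C8. C8 is the terminal carbon and carries one hydrogen. C5 carries no hydrogen; its neighbour is a quaternary carbon bearing two methyl groups and a benzene ring. That ring has six carbons, and a methoxy group stands para to the point where the ring is attached. None of the bonds in the ring, the methoxy group or the methyl groups is among those that change.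

Now read the right-hand side. C1 is bonded to both C5 and C8, so two bonds form, C1-C8 and C1-C5, and both of them end on the same carbon. The product holds a three-membered ring with one double bond, a cyclopropene. In that product C1 has four bonds, to F3, F9, C5 and C8. C8 still bears its hydrogen, and C5 still bears the quaternary carbon. C8-C5 drops to a double bond. Every atom of the two reactants stands in the product, so this is an addition and nothing leaves.

The question now is the height of the saddle point on the way to that product.

Each number in a solvent rests on single points at the gas-phase geometries, in electronic energy at B3LYP-D3(BJ)/def2-SVP, and is set against the gas phase; the barrier is counted from the complex of the two partners; up to 0.5 kcal/mol counts as about the same. For the addition of C1 to the alkyne, the calculation finds a barrier of 10.1 kcal/mol in the gas phase. In acetonitrile the conductor-like model raises the barrier by 0.2 kcal/mol and SMD lowers it by 0.9 kcal/mol: the first counts as about the same as in the gas phase. In toluene the conductor-like model raises the barrier by 0.1 kcal/mol and SMD lowers it by 1.2 kcal/mol: the first counts as about the same as in the gas phase. Between the two solvents in the conductor-like model the barrier differs by 0.1 kcal/mol, which counts as about the same. Charges are IAO charges. The labelled atoms are C1, the carbene carbon, with its two fluorines F3 and F9, and C5 and C8, the two alkyne carbons; at these atoms C1-C8 and C1-C5 form and C8-C5 drops to a double bond. Signs aside, the labelled atoms bear about as much charge at the transition state as at the reactant end of the path. In every 100 steps computed alike whose labelled atoms bear about as much charge, signs aside, at the transition state, acetonitrile in the conductor-like model lowers the barrier in 46, raises it in 18 and leaves it about the same in 36: this step belongs to the 36 with about the same barrier; in SMD acetonitrile lowers this step's barrier.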